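`C[Si](C)(C)[C@@H:7]1[C:3](=O)[CH:2]=[C:4]1OC(F)(F)F`

A: Start with the groups. A trimethylsilyl group and one hydrogen sit on C7, a trifluoromethoxy group sits on its neighbour C4, and C3, the other neighbour of C7, carries the carbonyl oxygen.

B: And C2?

A: C2 carries one hydrogen and lies between C3 and C4. Here is the step as drawn: `C[Si](C)(C)[C@@H:7]1[C:3](=O)[CH:2]=[C:4]1OC(F)(F)F>>C[Si](C)(C)/[CH:7]=[C:4](/OC(F)(F)F)[CH:2]=[C:3]=O`.

B: What is the ring in the reactant?

A: C7 is bonded to C3, C3 to C2, C2 to C4 and C4 back to C7. That makes a four-membered ring of carbons, a cyclobutenone, with its one carbon-carbon double bond at C2-C4.

B: And the product?

A: The product has no ring. C7 and C4 are joined by a double bond, C4 and C2 by a single bond, and C2 and C3 by a double bond. C3 still carries its oxygen, so the chain ends in a ketene.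

B: Which bonds have to change to get there?

A: One bond breaks, C3-C7. No new bond forms. The other three changes stay between the same atoms: C3-C2 rises to a double bond, C4-C7 rises to a double bond, and C2-C4 drops to a single bond.

B: Does the oxygen on C3 take part?

A: The carbon-oxygen double bond is drawn on both sides. C3 has two carbon neighbours in the reactant and one in the product, namely C2.

B: And the two groups?

A: The silyl group stays on C7 and the trifluoromethoxy group stays on C4, so both stand on the atoms of the C4-C7 double bond in the product. C7 is a stereocentre in the reactant as drawn, and in the product it is a doubly bonded carbon with one hydrogen.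

B: How high is the barrier to this ring opening?

A: Each number in a solvent rests on single points at the gas-phase geometries, in electronic energy at B3LYP-D3(BJ)/def2-SVP, and is set against the gas phase; the barrier is counted from the minimum at the reactant end of the path; up to 0.5 kcal/mol counts as about the same. In the calculation, the ring opening has a barrier of 19.7 kcal/mol in the gas phase. With the conductor-like model, acetonitrile raises the barrier by 1.8 kcal/mol; toluene raises it by 1.0 kcal/mol. With SMD, acetonitrile raises the barrier by 2.0 kcal/mol; toluene raises it by 1.3 kcal/mol.

B: The conductor-like model and SMD lie within 0.5 kcal/mol of each other in the barrier, for each solvent.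

A: The charges are IAO charges. The labelled atoms are C2, C3, C4 and C7, the carbons of the ring in the reactant as drawn, and at them C3-C7 breaks, C3-C2 and C4-C7 rise to double bonds, and C2-C4 drops to a single bond. Signs aside, the labelled atoms bear 0.20 e more charge at the transition state than at the reactant end of the path.

B: Of every 100 steps computed alike whose labelled atoms bear over 0.10 e more charge, signs aside, at the transition state, acetonitrile in the conductor-like model lowers the barrier in 64, leaves it about the same in 21 and raises it in 15: this step is one of the 15 with the higher barrier; in SMD acetonitrile raises this step's barrier.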